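`c1cncc(-c2c[c:4]([O:7][CH2:8][CH:9]=[CH2:11])[cH:10][cH:3][cH:5]2)c1`

The benzene ring of the reactant carries two groups. On C4 sits the ether oxygen O7, and O7 bears the allyl chain of C8, C9 and C11, with its double bond between C9 and C11. The pyridine ring stands on the ring carbon bonded to C5. C10, a ring carbon with one hydrogen, lies next to C4 and also next to C3.

The reaction as drawn is `c1cncc(-c2c[c:4]([O:7][CH2:8][CH:9]=[CH2:11])[cH:10][cH:3][cH:5]2)c1>>C1=C(c2cccnc2)[CH:5]=[CH:3][C@@H:10]([CH2:11][CH:9]=[CH2:8])[C:4]1=[O:7]`. The step drawn here, read from left to right, is a Claisen-type [3,3]-sigmatropic rearrangement of an allyl vinyl or allyl aryl ether, sulfide or amine.

What changes in the drawing? C10-C11 forms and O7-C8 breaks. C9-C11 drops to a single bond, C8-C9 rises to a double bond, and C4-O7 rises to a double bond. In the ring, C10-C4 drops to a single bond, C10-C3 drops to a single bond and C3-C5 rises to a double bond. C10 now carries the chain through C11, beside the ketone carbon C4. At the saddle point six of the labelled atoms form a ring, in the boat form.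

What should such a step cost, and how should it run? The forecaster reasoned that breaking the carbon-oxygen bond would be easier than building the new carbon-carbon bond at a ring carbon. It expected O7-C8 to change before C10-C11. The forecaster expected one stage, with no intermediate or shoulder. It reasoned that C10 would have to leave the benzene ring's aromatic π system, and that this would be the main cost of the step. That cost should push the transition state late, toward the product. The forecaster judged the boat the less favourable shape. The forecaster reasoned that its figure for the barrier should rest on the boat shape and the lost benzene ring.

On to the path. What follows is electronic energy at B3LYP-D3(BJ)/def2-SVP in the gas phase, with each barrier counted from the minimum at the reactant end of the path, wherever nothing else is named. Charges are IAO charges and bond orders are Wiberg bond orders in the IAO basis. Look at C10-C11 and O7-C8. The point at 2% of the stretch of the path in which the bonds change has an electronic energy at B3LYP-D3(BJ)/def2-SVP in the gas phase of 15.3 kcal/mol above the minimum at the reactant end of the path, with 2.70 Å for C10-C11 (bond order 0.03), 1.52 Å for O7-C8 (0.86).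

Now C10-C11 and O7-C8 once more. The point at 51% of that stretch has an energy of 37.3 kcal/mol, with 2.31 Å for C10-C11 (bond order 0.30), 2.16 Å for O7-C8 (0.29). The point at 51% of that stretch is not the path's end: its energy stands 25.8 kcal/mol above the minimum at the product end of the path. The step has an 11.5 kcal/mol reaction energy in electronic energy between the minima at the two ends of the path at B3LYP-D3(BJ)/def2-SVP in the gas phase.

Where on this path does the transition state lie? The transition state comes at 55% of the stretch of the path in which the bonds change. At the transition state, C10-C11 is less advanced than O7-C8. The blind forecast that the transition state would be late does not hold: early or late is judged here by the bond orders: on average the two forming and breaking bonds have come 55% of their way at the transition state (early under 40%, late over 60%), which makes it central; the place on the way, in per cent of the stretch, is a second measure.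

In what order do O7-C8 and C10-C11 change? The blind forecast that O7-C8 would change before C10-C11 along the path holds: along the path O7-C8 changes before C10-C11. O7-C8 reaches half of its change at 37% of the stretch of the path in which the bonds change, and C10-C11 reaches half of its change at 64% of that stretch. As for the course of the change, the blind forecast that the path would run in one stage holds: along the path the bonds change in one stage.

How high is the saddle point? The calculation gives a barrier of 44.4 kcal/mol in electronic energy above the minimum at the reactant end of the path at ωB97M-V/def2-TZVP//B3LYP-D3(BJ)/def2-SVP in the gas phase. The path itself has a barrier of 37.5 kcal/mol in electronic energy above the minimum at the reactant end of the path at B3LYP-D3(BJ)/def2-SVP in the gas phase. The blind forecast of 36.0 kcal/mol for the barrier in electronic energy above the minimum at the reactant end of the path at B3LYP-D3(BJ)/def2-SVP in the gas phase turned out 1.5 kcal/mol too low, which counts as a hit.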